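The question is how high the barrier lies and what the transition state looks like for the step `C[CH:3]([NH:4]C=O)[CH3:1]>>[CH4:1].C/[CH:3]=[N:4]/C=O`.

The forecaster reasoned that this step was a single four-center elimination of methane. The forecaster thought the shift orbitally awkward for a hydrogen bridging a nitrogen and a carbon that are one atom apart. The forecaster expected angles at the bridging hydrogen that were far from linear and poorly developed bonding in the ring of four atoms at the saddle point. It assumed that the forming carbon-hydrogen bond could offer little compensation in so distorted a geometry. It concluded that the breaking of the carbon-carbon bond should therefore weigh heavily on the barrier. The forecaster judged the step to be uphill overall because a strong carbon-carbon bond and a nitrogen-hydrogen bond would be traded for a carbon-hydrogen bond and a carbon-nitrogen pi bond. An uphill step of that kind should have a late transition state that resembles the products. The forecaster pictured C1-C3 largely stretched and N4-H4 clearly extended, with C1-H4 well on the way to forming. It pictured H4 roughly midway between its two partners and slightly closer to N4.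

The drawn structures settle the bookkeeping: C1-H4 forms, N4-H4 breaks, C1-C3 breaks, and C3-N4 rises to a double bond.

The answer begins with the motion over the top of the pass. The calculation finds a single imaginary frequency of 1549i cm-1. Within that mode, of the stretching of the three forming and breaking bonds in the imaginary mode, C1-H4 makes up 53%, and of the stretching of the three forming and breaking bonds in the imaginary mode, N4-H4 makes up 45%. The remainder is small: of the stretching of the three forming and breaking bonds in the imaginary mode, C1-C3 makes up 2%.

Next come the distances around the moving hydrogen. Methane has a C1-H4 distance of 1.10 Å at the product end of the path. The optimised saddle structure has a C1-H4 distance of 1.36 Å at the transition state, and the forecast of 1.42 Å for C1-H4 is 0.06 Å longer than the calculated value and counts as a hit.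

On the nitrogen side, the path starts from an N4-H4 distance of 1.01 Å at the reactant end of the path. The computed geometry then shows an N4-H4 distance of 1.45 Å at the transition state. The forecast of 1.36 Å for N4-H4 is 0.09 Å shorter than the calculated value and counts as a hit. The guess that H4 would sit slightly closer to N4 does not hold, however: at the transition state it is closer to C1.

The carbon skeleton supplies the third distance, with a C1-C3 distance of 1.53 Å at the reactant end of the path and a C1-C3 distance of 1.90 Å at the transition state.

The cost of these changes is the next item. Unless something else is named, an energy here is an electronic energy at ωB97M-V/def2-TZVP on geometries from B3LYP-D3(BJ)/def2-SVP in the gas phase, and a barrier is counted from the minimum at the reactant end of the path. For the step as a whole, the calculation gives a reaction energy in electronic energy between the minima at the two ends of the path at ωB97M-V/def2-TZVP//B3LYP-D3(BJ)/def2-SVP in the gas phase that comes to 26.4 kcal/mol. Keeping the structures of the saddle point and of the minima on both sides as B3LYP-D3(BJ)/def2-SVP gave them, the barrier in electronic energy above the minimum at the reactant end of the path in the gas phase is 99.1 kcal/mol at B3LYP-D3(BJ)/def2-SVP, 96.9 kcal/mol at M06-2X/def2-TZVP and 97.5 kcal/mol at ωB97M-V/def2-TZVP. The blind forecast of 88.0 kcal/mol for the barrier in electronic energy above the minimum at the reactant end of the path at ωB97M-V/def2-TZVP//B3LYP-D3(BJ)/def2-SVP in the gas phase lies 9.5 kcal/mol under the calculated value.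

How far have the bonds come at the top? By bond order is meant the Wiberg bond order in the IAO basis, by charge the IAO charge, at B3LYP-D3(BJ)/def2-SVP. The hydrogen carries 0.25 e on H4 at the reactant end of the path and 0.36 e on H4 at the transition state. Its departing partner N4 holds -0.33 e on N4 at the reactant end of the path and -0.53 e on N4 at the transition state.

The four bonds on the list have these values: the two at the hydrogen show a bond order of 0.29 for C1-H4 and a bond order of 0.20 for N4-H4. The two in the skeleton show a bond order of 0.52 for C1-C3 and a bond order of 1.02 for C3-N4. Bond by bond, C1-H4 stands at 29% of its change in bond order, and N4-H4 stands at 78% of its change in bond order. For the skeleton, C1-C3 stands at 48% of its change in bond order. Over the set, the three forming and breaking bonds have made 52% of their change in bond order on average. Along the path the bonds change in one stage. On the position along the path, the blind forecast that the transition state would be late does not hold: this is a central transition state.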